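How do I read this step off its structures, and how far apart do its two reaction energies stand?

Look at the groups on the reacting atoms in the drawing: `FC(F)(F)c1cccc(-[c:3]2[n:9][n:1][cH:7][n:6][n:10]2)c1.C[C:5]#[CH:4]>>C[C:5]1=[CH:4][C@:3]2(c3cccc(C(F)(F)F)c3)[N:9]=[N:1][C@H:7]1[N:6]=[N:10]2`. As drawn, from left to right, this step is a Diels-Alder reaction of an azine with an alkyne.

The left side holds two molecules. The azine `FC(F)(F)c1cccc(-[c:3]2[n:9][n:1][cH:7][n:6][n:10]2)c1` is a six-membered ring of four nitrogen atoms and two carbon atoms, C3 and C7, which stand opposite each other across the ring. C3 carries a phenyl ring with a trifluoromethyl group in the meta position, and C7 carries a hydrogen. The alkyne `[CH:4]#[C:5]C` is propyne: of the two carbon atoms of its triple bond, C4 carries a hydrogen and C5 a methyl group.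

The right side holds one molecule, `C[C:5]1=[CH:4][C@:3]2(c3cccc(C(F)(F)F)c3)[N:9]=[N:1][C@H:7]1[N:6]=[N:10]2`, a bicycle with C3 and C7 as its bridgeheads and three bridges of two atoms each: C4 and C5, N9 and N1, N10 and N6. Two bonds form and none breaks. C3-C4 joins the ring carbon bearing the aryl group to the alkyne carbon bearing the hydrogen. C7-C5 joins the ring carbon bearing the hydrogen to the alkyne carbon bearing the methyl group. C4-C5 drops to a double bond. C3-N9, C3-N10, N1-C7 and N6-C7 each drop to a single bond. N9-N1 and N10-N6 each rise to a double bond.

In this class two molecules become one; a reaction energy here is the product side's energy less the reactant side's, taken between the separate, relaxed molecules of the two sides; energies, geometries and harmonic frequencies alike come from B3LYP-D3(BJ)/def2-SVP, gas phase; 298.15 K, every species an ideal gas at 1 atm; the entropy term means minus the temperature times the entropy of the product side less that of the reactant side, so lost entropy shows as a plus. The correction of this step is +15.0 kcal/mol: its reaction energy is -35.1 kcal/mol in electronic energy and -20.1 kcal/mol in free energy. +13.0 kcal/mol is the entropy term by itself: two freely moving molecules have become one, which trades translation and rotation for vibration; beside the entropy term stands +2.0 kcal/mol of zero-point energy and thermal enthalpy. Leaving the class aside and counting all 30,148 computed steps in which two molecules become one, none larger than 28 non-hydrogen atoms, the median of the corrections is +18.1 kcal/mol and four in five fall between +16.0 kcal/mol and +19.8 kcal/mol; for a step whose class is not counted, that gives the rule by the count of molecules: electronic reaction energy plus 18.1 kcal/mol, margin 2.1 kcal/mol. The margin is too narrow for some kinds of joining, though, whose correction is only about 15 kcal/mol. The 182 steps counted for this class have their median correction at +17.7 kcal/mol, and four in five of the corrections lie between +15.7 kcal/mol and +19.3 kcal/mol; this step's own correction lies under that range. For a further step of the class: add 17.7 kcal/mol to its electronic reaction energy to obtain the one in free energy; margin 2.0 kcal/mol, that range's farthest reach from its median, which covers at least four in five of the counted steps; it is the correction's spread that the margin measures: how accurate the reaction energy is at this level is another matter. On this step, by the count of molecules alone, -35.1 kcal/mol plus 18.1 kcal/mol gives -17.0 kcal/mol, which lies 3.1 kcal/mol from the computed -20.1 kcal/mol: outside the count's margin of 2.1 kcal/mol. With the class's median instead, -35.1 kcal/mol plus 17.7 kcal/mol makes -17.4 kcal/mol, 2.7 kcal/mol away from the computed -20.1 kcal/mol, outside the class's margin of 2.0 kcal/mol; the nearer estimate is the class's.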